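`CC(C)Oc1cc[c:2]([N:7]=[N+:5]=[N-:9])[n:8]c1`

Notes on one ring closure, for later use. Left side first: an azide chain of N7, N5 and N9 hangs on C2 through N7, and C2 is a carbon of a pyridine ring. The ring nitrogen N8 is bonded directly to C2, so N7 and N8 are neighbours on the same carbon. As drawn, the chain carries a formal plus charge on N5 and a formal minus charge on N9. An isopropoxy group stands on another ring carbon, with one ring carbon between it and N8.

The step as drawn: `CC(C)Oc1cc[c:2]([N:7]=[N+:5]=[N-:9])[n:8]c1>>CC(C)Oc1cc[c:2]2[n:7][n:5][n:9][n:8]2c1`. The step drawn here, read from left to right, is an azide-tetrazole ring closure. On the right, N8-N9 forms, and N9 is bonded to both N5 and N8. The product carries a five-membered ring fused to the six-membered ring, and the isopropoxy group stays on its carbon.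

The saddle point of this closure and the minima on both sides were optimised at B3LYP-D3(BJ)/def2-SVP in the gas phase. Every other level in these notes is a single point on those same optimised structures. What I want to pin down: how far does the barrier differ from level to level? In which direction does each level shift it? Does the reaction energy keep one sign across the levels? A note on conventions: energies are given in electronic energy at B3LYP-D3(BJ)/def2-SVP in the gas phase, unless something else is named, and a barrier is counted from the reactant at its lowest located minimum.

Shifts come first, barriers after them. I take the levels one functional after another, and within a functional one basis set after another. Starting at the top of that order, going from B3LYP-D3(BJ)/def2-SVP to B3LYP/6-31G(d)//B3LYP-D3(BJ)/def2-SVP, in electronic energy in the gas phase, lowers the barrier, counted from the reactant at its lowest located minimum, by 2.2 kcal/mol. Now the same basis set with the dispersion term included: going from B3LYP-D3(BJ)/def2-SVP to B3LYP-D3(BJ)/6-31G(d)//B3LYP-D3(BJ)/def2-SVP, in electronic energy in the gas phase, lowers the barrier, counted from the reactant at its lowest located minimum, by 2.8 kcal/mol. A new functional comes next, on a basis set of its own: going from B3LYP-D3(BJ)/def2-SVP to PBE0-D3(BJ)/def2-TZVP//B3LYP-D3(BJ)/def2-SVP, in electronic energy in the gas phase, moves the barrier, counted from the reactant at its lowest located minimum, by 0.7 kcal/mol, which counts as about the same. Two levels remain, and they share a functional. For the first of them, going from B3LYP-D3(BJ)/def2-SVP to ωB97X-D/6-311+G(d,p)//B3LYP-D3(BJ)/def2-SVP, in electronic energy in the gas phase, moves the barrier, counted from the reactant at its lowest located minimum, by 0.2 kcal/mol, which counts as about the same. For the second, going from B3LYP-D3(BJ)/def2-SVP to ωB97X-D/def2-TZVP//B3LYP-D3(BJ)/def2-SVP, in electronic energy in the gas phase, raises the barrier, counted from the reactant at its lowest located minimum, by 1.2 kcal/mol.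

With the shifts noted, the heights themselves are the next thing to write down. Starting from the geometry's own level and keeping the same order, the barrier in electronic energy above the reactant at its lowest located minimum in the gas phase, always with the saddle point and the minima on both sides as optimised at B3LYP-D3(BJ)/def2-SVP, comes to 20.8 kcal/mol at B3LYP-D3(BJ)/def2-SVP, 18.6 kcal/mol at B3LYP/6-31G(d), 18.0 kcal/mol at B3LYP-D3(BJ)/6-31G(d), 20.1 kcal/mol at PBE0-D3(BJ)/def2-TZVP, 21.0 kcal/mol at ωB97X-D/6-311+G(d,p) and 22.0 kcal/mol at ωB97X-D/def2-TZVP.

Now the energy between the two sides of the step, with the levels in the same order. The geometry's own level puts the closure at a reaction energy of 0.8 kcal/mol in electronic energy between the separate, relaxed molecules of the two sides at B3LYP-D3(BJ)/def2-SVP in the gas phase. The next two levels come to a reaction energy of -1.7 kcal/mol in electronic energy between the separate, relaxed molecules of the two sides at B3LYP/6-31G(d)//B3LYP-D3(BJ)/def2-SVP in the gas phase and a reaction energy of -2.5 kcal/mol in electronic energy between the separate, relaxed molecules of the two sides at B3LYP-D3(BJ)/6-31G(d)//B3LYP-D3(BJ)/def2-SVP in the gas phase. After them I note a reaction energy of -4.9 kcal/mol in electronic energy between the separate, relaxed molecules of the two sides at PBE0-D3(BJ)/def2-TZVP//B3LYP-D3(BJ)/def2-SVP in the gas phase. The final two levels come to a reaction energy of -4.0 kcal/mol in electronic energy between the separate, relaxed molecules of the two sides at ωB97X-D/6-311+G(d,p)//B3LYP-D3(BJ)/def2-SVP in the gas phase and a reaction energy of -3.8 kcal/mol in electronic energy between the separate, relaxed molecules of the two sides at ωB97X-D/def2-TZVP//B3LYP-D3(BJ)/def2-SVP in the gas phase.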